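The opening thought on seeing `COC(=O)[c:7]1nc[cH:9][n:2][n:3]1.Cl[C:6]#[CH:1]>>COC(=O)[c:7]1nc[cH:9][c:6](Cl)[cH:1]1.[N:2]#[N:3]` goes to the ester group on the ring. The forecaster reasoned that this group would lower the ring's empty orbital and, mistakenly, that it would make C7 the most electrophilic carbon, whereas by conjugation the ester activates the far carbon, C9, rather than the one that bears it. It reasoned that C1 should be the more nucleophilic end of the alkyne. The forecaster expected C7-C1 to be the main interaction, and that bond should be well advanced at the saddle point. C9-C6 should lag and stay long. The forecaster argued that bond formation would be only partly developed at the saddle point. It inferred that the ring carbon-nitrogen bonds should have hardly begun to stretch, with N2-C9 only slightly lengthened. The forecaster concluded that the transition state would be early and would look far more like the reactant complex than like the products. The forecaster reasoned that an alkyne would be a poor partner and that one ester would give the ring limited help. It expected the loss of dinitrogen to keep the barrier below that of an unactivated pair.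

What has to be known before any of this can be tested? The step drawn here, read from left to right, is a Diels-Alder reaction of a triazine or pyridazine with an alkyne in which dinitrogen leaves in the same kinetic step. From the saddle point the path followed at this level leads down to the aromatic ring and N2 and passes the bicyclic adduct's geometry without stopping at a minimum. Partner A is `COC(=O)[c:7]1nc[cH:9][n:2][n:3]1`, which bears N2, N3, C7 and C9, and partner B is `[CH:1]#[C:6]Cl`, which bears C1 and C6. In the drawn structures C7-C1 and C9-C6 are new bonds, C7-N3 and N2-C9 break, and N2 and N3 leave as dinitrogen.

Where do these atoms stand at the saddle point? Start with the carbon-carbon contacts: the optimised structure has a C7-C1 distance of 2.17 Å at the transition state and a C9-C6 distance of 2.20 Å. The forecast of 2.40 Å for C9-C6 is 0.20 Å longer than the calculated value. What of the ring bonds? The starting ring has a C7-N3 distance of 1.33 Å at the reactant end of the path and an N2-C9 distance of 1.33 Å. Against these stand a C7-N3 distance of 1.39 Å at the transition state and an N2-C9 distance of 1.38 Å. The forecast of 1.38 Å for N2-C9 is exactly the calculated value and counts as a hit.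

Distances alone leave a question open: how much bonding has changed? The bond orders are of Wiberg's kind, in the IAO basis and the charges are IAO charges, at B3LYP-D3(BJ)/def2-SVP. The new links carry a C7-C1 bond order of 0.34 at the transition state and a C9-C6 bond order of 0.32. The ring bonds stand at a C7-N3 bond order of 1.21 and an N2-C9 bond order of 1.27. Progress can be asked of each bond in turn. C7-C1 stands at 24% of its change in bond order, and C9-C6 stands at 23% of its change in bond order. C7-N3 stands at 16% of its change in bond order, and N2-C9 stands at 14% of its change in bond order. The four forming and breaking bonds have made 19% of their change in bond order on average. The blind forecast that the transition state would be early holds: the saddle point is early.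

Does the path stop anywhere on its way? The path runs in two stages through a single transition state, with no minimum between them. As for the sequence, along the path C7-C1 and C9-C6 change together, and along the path N2-C9 lags behind C9-C6.

What remains is the price of all this. What follows is electronic energy at ωB97M-V/def2-TZVP on geometries from B3LYP-D3(BJ)/def2-SVP in the gas phase wherever nothing else is named, with each barrier counted from the complex of the two partners. How much goes into bending the partners, and what comes back between them? The 23.0 kcal/mol of electronic energy to distort partner A, the 12.8 kcal/mol of electronic energy to distort partner B and the electronic interaction energy of -16.9 kcal/mol between them add up to the barrier of 18.9 kcal/mol in electronic energy above the separated molecules at B3LYP-D3(BJ)/def2-SVP in the gas phase. Which way does charge move? Partner B has given up 0.04 e of charge at the transition state, and partner A has taken up 0.04 e of charge at the transition state. Which orbital pair stands closer? The gap from the HOMO of partner A to the LUMO of partner B at B3LYP-D3(BJ)/def2-SVP, 7.6 eV, is larger than the gap from the HOMO of partner B to the LUMO of partner A at B3LYP-D3(BJ)/def2-SVP, 5.0 eV. For the whole step the calculation has a reaction energy in electronic energy between the minima at the two ends of the path at ωB97M-V/def2-TZVP//B3LYP-D3(BJ)/def2-SVP in the gas phase that comes to -111.1 kcal/mol. And the climb itself? The calculation gives a barrier in electronic energy above the complex of the two partners at ωB97M-V/def2-TZVP//B3LYP-D3(BJ)/def2-SVP in the gas phase that comes to 27.3 kcal/mol. The blind forecast of 27.0 kcal/mol for the barrier in electronic energy above the complex of the two partners at ωB97M-V/def2-TZVP//B3LYP-D3(BJ)/def2-SVP in the gas phase lies 0.3 kcal/mol under the calculated value and counts as a hit.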